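`CC[C:1]1=[CH:8][CH:4]=[CH:9]C1.N#C/[CH:6]=[CH:2]\C#N`

Bonds to make: C1-C6 forms and C9-C2 forms. Those are the two new bonds. I see nothing that breaks outright. The rest is a reshuffle of double bonds. C1-C8 drops to a single bond. C4-C9 drops to a single bond. C8-C4 rises to a double bond. C6-C2 drops to a single bond.

Now the molecules. The diene is `CCC1=CC=CC1`, a ring of five carbons as drawn. With labels it is `CC[C:1]1=[CH:8][CH:4]=[CH:9]C1`. C1 bears the ethyl group. C9 is the other end of the diene and carries a hydrogen. The partner is `N#C/C=C\C#N`, with labels `N#C/[CH:6]=[CH:2]\C#N`. A cyano group stands on C6 and another on C2. I join the ends. C1 goes to C6, C9 goes to C2. The product is `CC[C@@:1]12[CH:8]=[CH:4][C@@H:9](C1)[C@H:2](C#N)[C@@H:6]2C#N`, a bicycle with both cyano groups on neighbouring carbons and the ethyl group at the bridgehead C1.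

What does the saddle point look like? The reacting atoms form a ring of six atoms there, and the shape is endo. I commit to that and move on.

How high is the barrier? And how does the number depend on the level that is asked? I need a convention before any energy. Here it is: what follows is electronic energy at B3LYP-D3(BJ)/def2-SVP in the gas phase wherever nothing else is named, with each barrier counted from the separated molecules. The saddle point and the minima on both sides were optimised at that level, and the remaining levels are single points on those structures.

I start with the geometry's own level. The calculation finds a barrier in electronic energy above the separated molecules at B3LYP-D3(BJ)/def2-SVP in the gas phase that comes to 4.4 kcal/mol. For the whole step it returns a -27.9 kcal/mol reaction energy in electronic energy between the separate, relaxed molecules of the two sides at B3LYP-D3(BJ)/def2-SVP in the gas phase.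

Next I keep the name of the method and change the basis set. That yields a barrier in electronic energy above the separated molecules at B3LYP-D3(BJ)/def2-TZVP//B3LYP-D3(BJ)/def2-SVP in the gas phase that comes to 7.6 kcal/mol. As for the shift, going from B3LYP-D3(BJ)/def2-SVP to B3LYP-D3(BJ)/def2-TZVP//B3LYP-D3(BJ)/def2-SVP, in electronic energy in the gas phase, raises the barrier, counted from the separated molecules, by 3.2 kcal/mol. The step itself comes out with a -22.0 kcal/mol reaction energy in electronic energy between the separate, relaxed molecules of the two sides at B3LYP-D3(BJ)/def2-TZVP//B3LYP-D3(BJ)/def2-SVP in the gas phase.

Now another level. Computed there is a barrier in electronic energy above the separated molecules at B3LYP/6-31G(d)//B3LYP-D3(BJ)/def2-SVP in the gas phase that comes to 15.1 kcal/mol. Against the starting level, going from B3LYP-D3(BJ)/def2-SVP to B3LYP/6-31G(d)//B3LYP-D3(BJ)/def2-SVP, in electronic energy in the gas phase, raises the barrier, counted from the separated molecules, by 10.7 kcal/mol. The product side stands at a -17.7 kcal/mol reaction energy in electronic energy between the separate, relaxed molecules of the two sides at B3LYP/6-31G(d)//B3LYP-D3(BJ)/def2-SVP in the gas phase.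

One level remains. What does it say for the same saddle point? I get a barrier in electronic energy above the separated molecules at M06-2X/6-31G(d)//B3LYP-D3(BJ)/def2-SVP in the gas phase that comes to 5.7 kcal/mol. This level also has a -35.0 kcal/mol reaction energy in electronic energy between the separate, relaxed molecules of the two sides at M06-2X/6-31G(d)//B3LYP-D3(BJ)/def2-SVP in the gas phase. For the shift, going from B3LYP-D3(BJ)/def2-SVP to M06-2X/6-31G(d)//B3LYP-D3(BJ)/def2-SVP, in electronic energy in the gas phase, raises the barrier, counted from the separated molecules, by 1.3 kcal/mol. Outside that comparison, ωB97M-V/def2-TZVP, which benchmarks usually find more accurate, gives this step a barrier of 8.8 kcal/mol and a reaction energy of -33.3 kcal/mol on the same geometries.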